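In `CN(C)C(=O)[CH:2]=[N+:8]=[N-:1].N#C[C:6]#[C:4]C#N>>CN(C)C(=O)[C@H:2]1[N:8]=[N:1][C:4](C#N)=[C:6]1C#N`, which bonds have to be made and broken, and how high is the barrier?

Start with the list of bonds, and keep the labels in front of you. Two bonds form: C2-C6 and N1-C4. No bond breaks outright in this step, and no atom leaves. What happens to the rest is a change of bond order. C2-N8 drops to a single bond. C6-C4 drops to a double bond. N8-N1 is drawn as a double bond on both sides of the arrow.

Now look at each partner on its own. The diazo compound `CN(C)C(=O)[CH:2]=[N+:8]=[N-:1]` has a chain of three atoms: C2, N8 and N1. C2 carries one hydrogen and the carbonyl carbon of the dimethylamide group. N8 bears the formal positive charge, and N1, at the end of the chain, bears the formal negative charge. The alkyne `N#C[C:6]#[C:4]C#N` has a triple bond between C6 and C4, and each of these two carbons carries a cyano group. Both ends of the alkyne are alike as drawn, so exchanging C4 and C6 leads to the same constitution.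

Then join the ends. C2 bonds to C6, and N1 bonds to C4. The product `CN(C)C(=O)[C@H:2]1[N:8]=[N:1][C:4](C#N)=[C:6]1C#N` is a five-membered ring with no formal charges left, and its ring runs C2, N8, N1, C4, C6 and back to C2. C4 and C6 keep their cyano groups and now share a ring double bond. C2 keeps its hydrogen and its dimethylamide group and, with four different neighbours, is drawn as a stereocentre. C2-C6 and N1-C4 form in the same step. At the saddle point of this step, the reacting atoms C2, N8, N1, C4 and C6 form a ring of five atoms, and the amide carbonyl group is s-cis to the reacting C2-N8 double bond.

No structure was relaxed in a solvent: each number there rests on single points at the gas-phase geometries and is set against the gas phase; energies are electronic, at B3LYP-D3(BJ)/def2-SVP, the barrier counted from the complex of the two partners; 0.5 kcal/mol or less counts as about the same. This step has a barrier of 16.3 kcal/mol in the gas phase. For acetonitrile, the conductor-like model lowers the barrier by 3.5 kcal/mol; SMD lowers it by 3.8 kcal/mol. For toluene, the conductor-like model lowers the barrier by 1.8 kcal/mol; SMD lowers it by 1.5 kcal/mol. Of the two solvents in the conductor-like model, acetonitrile gives the lower barrier, by 1.7 kcal/mol. The charges are IAO charges. The labelled atoms are C2, N8, N1, C4 and C6 as drawn, and at them C2-C6 and N1-C4 form, C2-N8 drops to a single bond and C6-C4 drops to a double bond. At the transition state the labelled atoms bear 0.20 e less charge, signs aside, than at the reactant end of the path. Of every 100 of the 7,221 steps computed alike whose labelled atoms bear over 0.10 e less charge, signs aside, at the transition state, acetonitrile in the conductor-like model lowers the barrier in 31, leaves it about the same in 37 and raises it in 32: this step is one of the 31 with the lower barrier; in SMD acetonitrile lowers this step's barrier.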